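What could the forecaster see? Only the drawn structures, the list of bonds that change, the level and the medium. No energy, no distance, no frequency. I start from the same place.

The reactant is `C1COCCO1`, a six-membered ring with two oxygen atoms. With labels it reads `C1C[O:3][CH2:8][CH2:6]O1`. C8 sits next to O3 and carries H8. C6 is its ring neighbour. The product is `[CH-:8]=[O+:3]CCO[CH3:6]`, an open chain. I go through the bonds one at a time. C8-C6 breaks, and that opens the ring. C8-H8 breaks. C6-H8 forms, and C6 ends as a methyl group on the other oxygen. C8 keeps O3 and one hydrogen, nothing else.

Now the forecast. The forecaster pictured a single motion in which the ring would open while H8 crosses from C8 to C6. It reasoned that C8 would lose a whole bond and end as a divalent carbon. The forecaster thought that a lone pair on O3 would ease this, but that the product should still lie very high. The forecaster argued that the barrier would have to lie above that product. It reasoned that nothing in the ring should help the migrating hydrogen at the top. From the cost of the product, the forecaster concluded that the transition state should look like the product and come late. C8-C6 was expected to be stretched well beyond a single bond. C8-H8 was expected to be clearly elongated but still holding on.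

I turn to the calculation, geometry before energy. The carbon-carbon bond starts from a C8-C6 distance of 1.52 Å at the reactant end of the path. The optimised saddle point has a C8-C6 distance of 2.33 Å at the transition state. On this distance, the forecast of 2.10 Å for C8-C6 came out 0.23 Å too short.

Next the bond that H8 leaves. It begins with a C8-H8 distance of 1.11 Å at the reactant end of the path. At the top I find a C8-H8 distance of 1.22 Å at the transition state. The forecast of 1.45 Å for C8-H8 came out 0.23 Å too long.

Where is H8 between its two carbons? C8-H8 at the transition state, 1.22 Å, is shorter than C6-H8, 1.42 Å. Three of the named atoms, C8, H8 and C6, make up the ring at this point, and O3-C8 lies outside it.

What moves at the saddle point? The structure has a single imaginary frequency of 1128i cm-1. Within that mode, C6-H8 makes up 77% of the stretching of the three forming and breaking bonds in the imaginary mode, and C8-C6 makes up 0% of the stretching of the three forming and breaking bonds in the imaginary mode.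

Now the height. A convention comes in here: what follows is electronic energy at B3LYP-D3(BJ)/def2-SVP in the gas phase wherever nothing else is named, with each barrier counted from the minimum at the reactant end of the path. The climb from the ring comes out as a barrier of 87.3 kcal/mol in electronic energy above the minimum at the reactant end of the path at B3LYP-D3(BJ)/def2-SVP in the gas phase. Against that number, the blind forecast of 88.0 kcal/mol for the barrier in electronic energy above the minimum at the reactant end of the path at B3LYP-D3(BJ)/def2-SVP in the gas phase came out 0.7 kcal/mol too high, which counts as a hit.

One question is left: how far have the bonds come at the top? A definition is needed: by bond order is meant the Wiberg bond order in the IAO basis, by charge the IAO charge. For the ring bond, C8-C6 has covered 48% of the way to its product bond order at the transition state. For the two bonds to hydrogen, C8-H8 has covered 33% of the way to its product bond order, and C6-H8 has covered 34% of the way to its product bond order. Over all of them, on average the three forming and breaking bonds stand at 38% of their change in bond order. As to the place of the saddle point on the path, the blind forecast that the transition state would be late does not hold: the transition state is early.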